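Question: for the shift of the formyl group from nitrogen to oxygen in `C[C:9](=[O:6])[N:7](C)[CH:4]=O`, how high is the barrier at each of three levels of theory when one set of optimised structures is used throughout?

Answer. At the saddle point the reacting atoms C4, O6, C9 and N7 form a ring of four atoms. The labelled reaction is `C[C:9](=[O:6])[N:7](C)[CH:4]=O>>C/[C:9]([O:6][CH:4]=O)=[N:7]\C`. In the reactant, N7 carries a methyl group, the formyl carbon C4 and the acetyl carbon C9, and C9 is double-bonded to O6. In the product `C/[N:7]=[C:9](\C)[O:6][CH:4]=O`, C4 is attached to O6. The bond C4-O6 forms and the bond N7-C4 breaks. Along the other two edges of the ring, N7-C9 rises to a double bond and C9-O6 drops to a single bond. The formyl group thus passes across the acetyl unit from one end to the other, and all four changes belong to the same step.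

The saddle point and the minima on both sides of it were optimised at B3LYP-D3(BJ)/def2-SVP in the gas phase. Each further level enters as a single point on these structures. Two things are open. How high does the saddle point lie above the reactant minimum at the level of the optimisation? What do the two other levels give for the same climb, and how does each differ from the level of the optimisation?

A convention comes before any energy: what follows is electronic energy at B3LYP-D3(BJ)/def2-SVP in the gas phase wherever nothing else is named, with each barrier counted from the minimum at the reactant end of the path.

Taking the levels one after another, the barrier in electronic energy above the minimum at the reactant end of the path in the gas phase, always with the saddle point and the minima on both sides as optimised at B3LYP-D3(BJ)/def2-SVP, comes to 41.7 kcal/mol at B3LYP-D3(BJ)/def2-SVP, 41.8 kcal/mol at M06-2X/def2-TZVP and 39.9 kcal/mol at ωB97M-V/def2-TZVP.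

The reaction energies follow in the same order of levels. The optimisation level yields a 22.0 kcal/mol reaction energy in electronic energy between the minima at the two ends of the path at B3LYP-D3(BJ)/def2-SVP in the gas phase. Next stands a 19.4 kcal/mol reaction energy in electronic energy between the minima at the two ends of the path at M06-2X/def2-TZVP//B3LYP-D3(BJ)/def2-SVP in the gas phase. The third value is a 19.8 kcal/mol reaction energy in electronic energy between the minima at the two ends of the path at ωB97M-V/def2-TZVP//B3LYP-D3(BJ)/def2-SVP in the gas phase.

Now the shifts of the barrier against the level of the optimisation. For the second level, going from B3LYP-D3(BJ)/def2-SVP to M06-2X/def2-TZVP//B3LYP-D3(BJ)/def2-SVP, in electronic energy in the gas phase, moves the barrier, counted from the minimum at the reactant end of the path, by 0.2 kcal/mol, which counts as about the same. For the third level, going from B3LYP-D3(BJ)/def2-SVP to ωB97M-V/def2-TZVP//B3LYP-D3(BJ)/def2-SVP, in electronic energy in the gas phase, lowers the barrier, counted from the minimum at the reactant end of the path, by 1.7 kcal/mol.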